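The groups on and next to the reacting atoms can be read off the reaction as drawn: `C[C:6]#[N+:2][CH2-:4].CC/[CH:7]=[CH:5]/C=O>>CC[C@H:7]1[C:6](C)=[N:2][CH2:4][C@@H:5]1C=O`. The step drawn here, read from left to right, is a 1,3-dipolar cycloaddition of a nitrile ylide to an alkene.

In the ylide, C6 bears a methyl group and is triply bonded to N2, which carries the formal positive charge. N2 is joined in turn to C4, a methylene end that carries the formal negative charge, two hydrogens and no other substituent. The two carbon ends of the ylide therefore differ as drawn: C6 has a methyl group, and C4 has hydrogens alone. In the alkene, C7 bears an ethyl group and one hydrogen, and C5 bears a formyl group and one hydrogen. The ethyl and formyl groups are drawn trans across the double bond between C7 and C5. The carbon of the formyl group is thus attached directly to a reacting atom, and so is the methylene carbon of the ethyl group at C7.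

The labels pair the ends of the two molecules. C6-C7 forms between the carbon with the methyl group and the carbon with the ethyl group. C4-C5 forms between the methylene end and the carbon with the formyl group. These are the two new bonds of the step, and C7-C5 drops to a single bond. None of the drawn bonds breaks, and the product holds every atom of both reactants. The link from N2 to C4 is drawn as a single bond in the ylide and in the product alike.

The product contains a five-membered ring. Going round it from C7, the ring atoms are C6, N2, C4 and C5, and C5 closes back onto C7. In this ring, C6 is joined to N2 by a double bond, and C4 is a methylene group between N2 and C5. The formal charges of the ylide are gone from the drawn product. C7 and C5 are drawn as stereocentres, each with one hydrogen. The methyl group stands on C6, the ethyl group on C7 and the formyl group on C5, the same atoms that bear them in the reactants.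

At B3LYP-D3(BJ)/def2-SVP in the gas phase: electronic energies, counted from the complex of the two partners; a bond's progress is the share made of its change in Wiberg bond order between the path's two ends. 4.1 kcal/mol is the barrier, -61.2 kcal/mol the reaction energy. At the saddle point C6-C7 measures 2.34 Å (bond order 0.26) and C4-C5 measures 2.73 Å (bond order 0.14). There the two forming bonds have come 19% of their way on the mean; in its class, 166 steps computed alike, the median is 23% and eight of ten lie between 17% and 27%: this step lies inside that span. Cut in two at their median reaction energy, -61.9 kcal/mol, these steps part so: the more downhill half has its saddle points at a median of 22%, the other half at 24%: in this class the bonds have come less far at the saddle points of the more downhill steps; this step is of the less downhill half. Taken class by class, 87 classes computed alike: the classes' saddle points lie at a median of 27% in the third with the most downhill median reaction energies (-107.9 kcal/mol to -31.5 kcal/mol), 39% in the middle third, 51% in the third at the uphill end (-9.5 kcal/mol to +39.7 kcal/mol); this step's class, at -61.9 kcal/mol, belongs to the first third; for related steps textbooks know this direction, the more downhill the earlier the saddle point, as the Hammond postulate. In this step's class the bonds have come within 6 points of the class's median in eight of ten or more of the steps: so much to allow for on a next step of the class; less far the more downhill that next step is. For steps of this kind the more reliable ωB97M-V/def2-TZVP puts the reaction energy about 8 kcal/mol lower than B3LYP-D3(BJ)/def2-SVP does, which would make it about -69 kcal/mol for this step. At ωB97M-V/def2-TZVP the median reaction energy for this step's class would be about -70 kcal/mol in place of -61.9 kcal/mol.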